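The forecaster saw the drawings, the bonds that change, the level and the medium, and it saw no number from the calculation. The step in front of it is `Clc1ccc(cc1)-n1c2NC(=CC[C@@H](c2c(C)n1)[C@@]([NH2+:9]CCC)(OCC(F)(F)F)[O-:1])C(=O)O.[nH:2]1cccc[c:3]1=[O:6]>>c1cc(ccc1-n1c2NC(=CC[C@H]([C@](OCC(F)(F)F)([NH:9]CCC)[OH:1])c2c(n1)C)C(O)=O)Cl.[n:2]1cccc[c:3]1[OH:6]`. What happens here is a proton relay by way of 2-pyridone that turns a zwitterionic tetrahedral adduct into the neutral form.

On the left, one carbon of the substrate bears O1, N9, a trifluoroethoxy group and a ring carbon. O1 carries a formal negative charge and N9 a formal positive charge, and H9 sits on N9. The pyridone has H2 on its ring nitrogen N2 and the carbonyl oxygen O6 on C3. On the right, O1 bears the former H2, O6 bears the former H9, and both molecules are neutral. Two bonds form, O1-H2 and H9-O6, and two break, N9-H9 and N2-H2.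

The forecaster pictured the pyridone as a two-handed shuttle that gives H2 to O1 and takes H9 from N9 in one event. It reasoned that the separated charges would be very poorly stabilised in the gas phase. The forecaster judged that the alkoxide oxygen would be far more basic than the pyridone nitrogen is acidic. It argued that neutralising the charges should release a great deal of energy. It inferred an early transition state and a barrier to match. The forecaster expected H2 to move first because the alkoxide would be the driving force. H2 should then be shared between N2 and O1 at the saddle, somewhat closer to the oxygen. The forecaster reasoned that loss of H2 would turn the pyridone into a base that pulls H9 with little further resistance. H9 should be mostly on N9 in the transition structure, with a short, strong contact to O6. The forecaster concluded that O1-H2 should be clearly shorter than H9-O6 there.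

Now to the calculation. The neural network potential OrbMol v2 supplied geometries and energies. Gas-phase electronic energy is meant, measured from the minimum at the start of the path; at the reactant end the molecules lie together as one complex.

Comparing the two sides of the step, the computation yields a reaction energy of -2.6 kcal/mol, from one end of the path to the other, with the products together as one complex. At this level, and between these two complexes, less energy is released than the forecaster expected. The step itself comes with a barrier of 6.2 kcal/mol. The blind forecast of 2.5 kcal/mol for the barrier lies 3.7 kcal/mol under the calculated value. The start is one located arrangement of the partners, in one conformer, which need not be the lowest.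

Next, the geometry. The reactant side shows N9-H9 of length 1.04 Å at the path's reactant end and an N2-H2 distance of 1.04 Å at the reactant end. The transition state shows an N9-H9 distance of 1.12 Å at the transition state and an N2-H2 distance of 1.38 Å in the transition state.

The bond orders are Wiberg values, by GFN2-xTB. The same structure has N9-H9 with a bond order of 0.66 in the transition state and N2-H2 with a bond order of 0.33. The two new bonds appear as O1-H2 with a bond order of 0.53 and H9-O6 with a bond order of 0.22. Within the pyridone it has O6-C3 with a bond order of 1.36.

The product has O1-H2 of length 1.00 Å in the path's last minimum and an H9-O6 distance of 0.99 Å at the path's product end. Back at the transition state, the computed structure shows O1-H2 at 1.13 Å in the transition structure. The forecast of 1.20 Å for O1-H2 is 0.07 Å longer than the calculated value. The same structure also has an H9-O6 length of 1.46 Å in the transition structure. The forecast of 1.50 Å for H9-O6 is 0.04 Å longer than the calculated value. The potential imitates ωB97M-V with def2-TZVPD. The energy of the saddle point was lowered by three tenths of a kcal/mol, a correction fitted to DFT on related steps. Electronic energies hold no zero-point energy, and a hydrogen moves in this step.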